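`C[Si-:9](C)[S@H+:7]CC1CC1`

The bonds to be made and broken are Si9-H7, which forms, and S7-H7, which breaks: `C[Si-:9](C)[S@H+:7]CC1CC1>>C[SiH:9](C)[S:7]CC1CC1`. The step drawn here, read from left to right, is a shift of a hydrogen from sulfur to silicon in the Lewis adduct of a silylene with a single thiol molecule, the second half of the insertion into the S-H bond, computed in the gas phase. In the reactant, `C[Si-:9](C)[SH+:7]CC1CC1`, the silicon atom Si9 carries two methyl groups and a formal negative charge, and its third bond goes to S7. The sulfur atom S7 carries a formal positive charge and has three bonds: to Si9, to H7 and to the methylene carbon of a cyclopropylmethyl group. That methylene carbon joins S7 to a three-membered carbon ring. H7 is the one hydrogen on S7. The product, `C[SiH:9](C)[S:7]CC1CC1`, is neutral, with both formal charges gone: Si9 now bears the former H7 through the new bond, and S7 bears no hydrogen and has two bonds. Barriers from the reactant at its lowest located minimum, in electronic energy, in the gas phase, on geometries optimised at B3LYP-D3(BJ)/def2-SVP. This step's barrier is 13.1 kcal/mol at M06-2X/def2-TZVP and 13.6 kcal/mol at ωB97M-V/def2-TZVP: it moves by +0.5 kcal/mol. The median move among 141 steps of its class computed alike is +1.0 kcal/mol; eight of ten are found in the span from +0.7 kcal/mol to +1.3 kcal/mol: this step lies under the lower end of that span. To estimate the barrier at ωB97M-V/def2-TZVP of a next step computed alike, take its barrier at M06-2X/def2-TZVP, add the median of the class and keep 0.3 kcal/mol as allowance; eight of ten or more of the counted steps lay inside. By themselves this step's two barriers differ by 0.5 kcal/mol; the sum with the median is 14.1 kcal/mol, 0.5 kcal/mol the distance left: outside the allowance. The 141 steps counted do not include this step.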